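What can be read off the drawing before anything is computed? The 4-chlorophenyl member is drawn as `C[Se@@:8]([CH2:4][C:1](c1ccc(Cl)cc1)=[CH2:3])=[O:6]>>C[Se:8][O:6][CH2:3][C:1](c1ccc(Cl)cc1)=[CH2:4]`. Selenium, Se8, carries a methyl group, the oxygen O6 and the methylene carbon C4. C4 is bonded to C1, and C1 carries the aryl ring and, by a double bond, the methylene end C3. The oxazol-2-yl member, `[CH2:3]=[C:1]([CH2:4][Se@:8](C)=[O:6])c1ncco1`, has the same skeleton, and only the group on C1 is changed. What must happen is plain from the drawing too. C3-O6 forms and C4-Se8 breaks. C1-C4 rises to a double bond, C3-C1 drops to a single bond, and Se8-O6 drops to a single bond. The reacting atoms form a ring of five atoms at the transition state. The changed group stands on C1, which is neither end of a forming or breaking bond, and C1 is next to both C3 and C4.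

What could a group do from that position? The forecaster reasoned that electron density would gather on the C4 end of the allyl fragment. A group on C1 able to accept that density should stabilise the partly charged transition state more than the reactant. The forecaster judged the oxazol-2-yl ring distinctly electron-poor and the 4-chlorophenyl ring only weakly withdrawing. It also thought that the ring nitrogen might offer a mild contact to selenium. The forecaster concluded that the oxazol-2-yl member would have the lower barrier, and it guessed how wide the gap would be.

Barriers are counted from the reactant at its lowest located minimum; unless something else is named they are given in electronic energy, in the gas phase, at ωB97M-V/def2-TZVP//B3LYP-D3(BJ)/def2-SVP. On the direction of the effect, the blind forecast that the oxazol-2-yl member would have the lower barrier holds: the barrier in electronic energy above the reactant at its lowest located minimum at ωB97M-V/def2-TZVP//B3LYP-D3(BJ)/def2-SVP in the gas phase for the 4-chlorophenyl member, 17.7 kcal/mol, is higher than that for the oxazol-2-yl member, 16.4 kcal/mol. The blind forecast of 1.5 kcal/mol for the gap by which the oxazol-2-yl member would lie below the other, both barriers taken in electronic energy above the reactant at its lowest located minimum at ωB97M-V/def2-TZVP//B3LYP-D3(BJ)/def2-SVP in the gas phase, came out 0.2 kcal/mol too large, which counts as a hit. Set member against member, the barrier in electronic energy above the reactant at its lowest located minimum at ωB97M-V/def2-TZVP//B3LYP-D3(BJ)/def2-SVP in the gas phase of the 4-chlorophenyl member lies 1.3 kcal/mol above that of the oxazol-2-yl member.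

What has to be known next is how each transition state is built. By bond order is meant the Wiberg bond order in the IAO basis, by charge the IAO charge, at B3LYP-D3(BJ)/def2-SVP. The group stands next to C3 and C4, so the bonds to ask about are C3-O6 and C4-Se8. How far has each come, and what charges do the reacting atoms carry? The two members are about the same in the share of its change in bond order that C3-O6 has made, the share of its change in bond order that C4-Se8 has made, the charge on C3, the charge on C4, the charge on Se8 and the charge on O6, all at the transition state. And how do the two bonds stand against each other in the oxazol-2-yl member? C4-Se8 and C3-O6 are about equally far along at the transition state of the oxazol-2-yl member. Where on the path does each member's transition state lie? The transition state is early in both members. Where does the step end? The reaction energy in electronic energy between the separate, relaxed molecules of the two sides at ωB97M-V/def2-TZVP//B3LYP-D3(BJ)/def2-SVP in the gas phase for the 4-chlorophenyl member, -13.7 kcal/mol, is lower than that for the oxazol-2-yl member, -12.0 kcal/mol. What do the two barriers look like at the level that supplied the geometries? The barrier in electronic energy above the reactant at its lowest located minimum at B3LYP-D3(BJ)/def2-SVP in the gas phase for the oxazol-2-yl member, 9.2 kcal/mol, is lower than that for the 4-chlorophenyl member, 10.9 kcal/mol.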